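`C=CC[N+:8](=[CH2:4])[O-:9].FC(F)(F)[CH:7]=[CH2:5]>>C=CC[N:8]1[CH2:4][CH2:5][C@@H:7](C(F)(F)F)[O:9]1`

`C=CC[N+:8](=[CH2:4])[O-:9].C1CC1[CH:7]=[CH2:5]>>C=CC[N:8]1[CH2:4][CH2:5][C@@H:7](C2CC2)[O:9]1`

As drawn, from left to right, either reaction is a 1,3-dipolar cycloaddition of a nitrone to an alkene.

What is the same in both: the nitrone `C=CC[N+:8](=[CH2:4])[O-:9]`. C4 is a methylene carbon double-bonded to N8, N8 carries the formal plus charge and the allyl chain, and O9 carries the formal minus charge. The allyl double bond lies outside the reacting atoms and stays as drawn. The alkene partner has the same reacting frame in both reactions: a terminal methylene carbon, C5, double-bonded to C7, a carbon with one hydrogen and one substituent. Two bonds form: C4-C5 and O9-C7. C4-N8 drops to a single bond. C5-C7 drops to a single bond.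

The one change is the substituent on C7. The trifluoromethyl member has a trifluoromethyl group there, three fluorines on one carbon; the cyclopropyl member has a cyclopropyl group, a ring of three carbons attached through one of them. In each case the group sits directly on a reacting atom, the one that takes the new bond to O9.

Each product is a neutral isoxazolidine. The ring atoms are N8, C4, C5, C7 and O9, with O9 bonded back to N8. The allyl chain stays on N8, and the varied group stays on C7, a stereocentre drawn with one configuration.

The zero of both barriers is the separated molecules; the barriers are given at B3LYP-D3(BJ)/def2-SVP, in the gas phase, all of them; both kinds of energy are computed on one set of geometries, optimised at B3LYP-D3(BJ)/def2-SVP, with the harmonic frequencies from there; no lower barrier is named where the two lie within 1.0 kcal/mol; a free energy here means 298.15 K and an ideal gas at 1 atm for every molecule; the free energy, unlike the electronic energy, counts that two separate molecules give up free motion to reach one saddle point.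

In electronic energy, the trifluoromethyl member has a barrier of 3.2 kcal/mol and the cyclopropyl member one of 7.4 kcal/mol: the trifluoromethyl member has the lower barrier, by 4.2 kcal/mol.

In free energy the calculation gives 17.8 kcal/mol for the trifluoromethyl member and 21.4 kcal/mol for the cyclopropyl member; the trifluoromethyl member's is the lower by 3.6 kcal/mol.

Going from electronic energy to free energy, the barrier of the trifluoromethyl member moves by +14.6 kcal/mol, that of the cyclopropyl member by +14.0 kcal/mol; with its sign, as the cyclopropyl member's barrier less the trifluoromethyl member's, the gap reads +4.2 kcal/mol and then +3.6 kcal/mol: a move of 0.6 kcal/mol.

Across 211 counted pairs of 286 reactions in this class, barriers move by 14.6 kcal/mol in the median, gaps by 0.5 kcal/mol, each taken without its sign; in eight of ten pairs the gap moves by 0.8 kcal/mol at most; 136 of the pairs have a gap that is called in electronic energy: in free energy the order is kept in 116 of these, turned round in none and too close to call in 20; this pair is one of those counted.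

Should a further pair of this class come up, the gap in free energy is usually found within 0.8 kcal/mol of the gap in electronic energy; a barrier by itself moves by 14.6 kcal/mol in the median, at least twice as far as a gap (0.5 kcal/mol); these numbers leave aside how near the harmonic treatment comes to the truth.

The gap of this pair moves by 0.6 kcal/mol, which lies within the 0.8 kcal/mol that covers eight cases of ten; the order of the two holds, with the trifluoromethyl member the lower in electronic energy as in free energy.

How often such an estimate holds was counted on some computed cases of the class; for further cases it may hold less often.

Each member's transition state is the endo one; the exo paths are not compared here.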